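Two bonds have to be made in `C[Si](C)(C)[CH:1]=[N+:4]=[N-:6].C[C:7]1=[CH:5]C(=O)OC1=O>>C[Si](C)(C)[C@H:1]1[N:4]=[N:6][C@@H:5]2C(=O)OC(=O)[C@:7]12C`: C1-C7 and N6-C5. As drawn, from left to right, this step is a 1,3-dipolar cycloaddition of a diazo compound to an alkene.

The left-hand molecule is the diazo compound. Its C1 carries one hydrogen and a trimethylsilyl group and is doubly bonded to N4, the central nitrogen, which is formally positive; the terminal nitrogen, N6, is formally negative. The right-hand molecule is a five-membered cyclic anhydride. Its ring consists of C7, C5, two carbonyl carbons and the oxygen between them, and the alkene double bond lies between C7 and C5. C7 bears a methyl group and C5 a hydrogen, and each is attached to one carbonyl carbon.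

The product is a single molecule with two fused five-membered rings. The new bond C1-C7 joins the silyl-bearing carbon to the methyl-bearing alkene carbon, and the new bond N6-C5 joins the terminal nitrogen to the other alkene carbon. A new ring closes through C1, N4, N6, C5 and C7, and it shares C7-C5 with the anhydride ring. C1-N4 drops to a single bond, and C7-C5 drops to a single bond as well; neither pair of atoms is parted. In the product, N4 and N6 carry no formal charge. C1 has hydrogen, silicon, N4 and C7 as neighbours. C5 has hydrogen, N6, C7 and a carbonyl carbon. C7 has the methyl carbon, a carbonyl carbon, C1 and C5. The product is drawn with a defined configuration at each of these three carbons.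

Each reaction energy is taken between the separate, relaxed molecules of the two sides; the energies are electronic, in the gas phase; the geometries come from B3LYP-D3(BJ)/def2-SVP and stay the same at both levels. At M06-2X/def2-TZVP this step's reaction energy is -19.9 kcal/mol; at ωB97M-V/def2-TZVP it is -24.9 kcal/mol, a shift of -5.0 kcal/mol. Within the class, over 719 counted steps, the shift has its median at -4.3 kcal/mol; -4.9 kcal/mol to -3.6 kcal/mol holds eight of ten; this step, one of those counted, lies under that span. For a further step of this class, take 4.3 kcal/mol off the value at M06-2X/def2-TZVP, and the result estimates its reaction energy at ωB97M-V/def2-TZVP, allowing 0.7 kcal/mol, as far as that span reaches from the median; what the margin covers is the shift's spread among the counted steps, not the error of either level. This step by the rule: -19.9 kcal/mol less 4.3 kcal/mol comes to -24.2 kcal/mol; the value computed at ωB97M-V/def2-TZVP is -24.9 kcal/mol; the difference, 0.7 kcal/mol, is inside the margin; a step beyond the span's end nearer the median can still lie inside the margin, which is the span's longer side.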